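In `[BH3-:3][NH3+:6].CC(C)(c1ccccn1)[CH:2]=[O:8]>>[BH2:3][NH2:6].CC(C)(c1ccccn1)[CH2:2][OH:8]`, two bonds have to form, H6-O8 and H3-C2, and two have to break, H6-N6 and B3-H3. As drawn, from left to right, this step is a transfer of two hydrogens from an amine borane to a carbonyl group. The amine borane `[BH3-:3][NH3+:6]` consists of a boron atom, B3, joined by a single bond to a nitrogen atom, N6. Each of these atoms has four bonds as drawn. B3 bears three hydrogens, among them H3, and carries a formal negative charge; N6 bears three hydrogens, among them H6, and carries a formal positive charge. The carbonyl partner `CC(C)([CH:2]=[O:8])c1ccccn1` is an aldehyde. Its carbonyl carbon C2 is double-bonded to the oxygen O8 and bears one hydrogen and a quaternary carbon. That quaternary carbon also carries two methyl groups and a six-membered pyridine ring, attached through the ring carbon next to the ring nitrogen. No atom of the ring or of the methyl groups carries a label, and none of their bonds is among those that change. The two hydrogens that leave stand on neighbouring atoms, B3 and N6, and the two atoms that receive them, C2 and O8, are also neighbours. H3 passes from boron to carbon, and H6 passes from nitrogen to oxygen, both in the same step. C2-O8 drops to a single bond. In the neutral product `[BH2:3][NH2:6]`, the formal charges are gone, and B3 and N6 each bear two hydrogens. The other product, `CC(C)([CH2:2][OH:8])c1ccccn1`, is a primary alcohol: C2 now bears two hydrogens, the former H3 being the new one, and O8 bears the former H6.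

Barriers from the complex of the two partners, in electronic energy, in the gas phase, on geometries optimised at B3LYP-D3(BJ)/def2-SVP. Counted from the separated molecules this step's barrier at B3LYP-D3(BJ)/def2-SVP is negative, -3.4 kcal/mol: the two first bind to a complex 11.1 kcal/mol below them, and the saddle point still lies below where they started; so the barriers here count from that complex. Keep basis-set superposition in mind: with a double-zeta basis, partners that sit close use each other's basis functions, so the complex and the saddle point both come out a few kcal/mol too low relative to the separated molecules. Between B3LYP-D3(BJ)/def2-SVP and B3LYP-D3(BJ)/def2-TZVP this step's barrier moves by +1.6 kcal/mol: from 7.7 kcal/mol to 9.3 kcal/mol. Its class, 155 steps computed alike, has a median of +1.4 kcal/mol for that change, with eight of ten from +0.7 kcal/mol to +1.9 kcal/mol: this step lies inside that span. A next step of this class computed alike: its barrier at B3LYP-D3(BJ)/def2-SVP plus the class's median, give or take 0.7 kcal/mol, is what to expect at B3LYP-D3(BJ)/def2-TZVP: it held in eight of ten or more of these steps. For this step too the sum came within the allowance: 9.1 kcal/mol, 0.2 kcal/mol from its barrier at B3LYP-D3(BJ)/def2-TZVP; taken as it is, the barrier at B3LYP-D3(BJ)/def2-SVP misses that at B3LYP-D3(BJ)/def2-TZVP by 1.6 kcal/mol; this step is one of the 155 steps counted.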